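How high is the climb when the isopropyl radical meets this substrate? Look at the step as drawn: `o1c(ccc1)-c1cc(n2c(n1)cc(C(Nc1c(cnn1-c1ccccc1)[C:1](=[CH2:5])OCC)=O)n2)C(Cl)(F)F.C[CH:7]C>>FC(c1cc(nc2n1nc(C(=O)Nc1n(-c3ccccc3)ncc1[C:1]([CH2:5][CH:7](C)C)OCC)c2)-c1occc1)(Cl)F`. The drawing shows an addition of a carbon radical at the methylene end of a vinyl arene.

What has to change? Read the atoms one at a time. C5 is a bare methylene carbon, doubly bonded to C1. C1 carries the ethoxy group and a five-membered ring with two adjacent nitrogens. That ring bears a phenyl group on nitrogen, and an amide links it to the fused rings of the rest of the substrate. C7 is the radical carbon, with two methyl groups and one hydrogen on it.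

One new bond appears: C5-C7 forms. C5-C1 falls to a single bond, and no bond breaks outright. In the product, as drawn, the unpaired electron sits on C1, beside the ethoxy oxygen and the ring.

So two questions come up at the saddle point. How far apart are C5 and C7 there? And how much has the double bond stretched? The optimised structure shows C5-C7 at 2.30 Å in the transition structure, with C5-C1 at 1.36 Å at the transition state. Beside that picture stand C5-C1 at 1.33 Å at the path's reactant end and C5-C1 at 1.49 Å at the path's end. The new bond in the product comes out as C5-C7 at 1.55 Å in the path's last minimum.

Now to the energies, for which you need the setting: gas-phase electronic energy, with barriers measured from the two partners' complex. A neural network potential named OrbMol v2 supplied structures and energies. How high is the climb, then? The computation returns a 9.3 kcal/mol barrier. And where does the step finish? This addition has a reaction energy that comes to -22.3 kcal/mol between the path's two minima. The barrier counts from one arrangement and conformer of the partners, and a lower one is not ruled out. The potential approximates ωB97M-V with def2-TZVPD.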